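Start with what sits at the reacting atoms in `C1CC1[NH2+:9][BH3-:8].C/[N:1]=[CH:7]/c1ccco1>>C1CC1[NH:9][BH2:8].C[NH:1][CH2:7]c1ccco1`. On the left, N9 carries a cyclopropyl group, two hydrogens, one of them H9, and a formal plus charge; its neighbour B8 carries three hydrogens, one of them H8, and a formal minus charge. In the imine, N1 carries a methyl group and C7 carries a furan ring and one hydrogen, with a double bond between N1 and C7. The step drawn here, read from left to right, is a transfer of two hydrogens from an amine borane to an imine. Note to self on which hydrogen lands where: B8-H8 breaks and H8-C7 forms, while H9-N9 breaks and H9-N1 forms. C7-N1 drops to a single bond. New in the products: C7 now bears two hydrogens next to the furan ring, N1 bears the former H9 as its one hydrogen, N9 has one hydrogen left and B8 has two, and neither N9 nor B8 carries a formal charge. In this class two molecules meet at the saddle point; level, geometries and harmonic frequencies: B3LYP-D3(BJ)/def2-SVP, gas phase; both barriers count from the separated molecules. To the electronic barrier is added the change in zero-point energy, the energy that a molecule's vibrations keep even at absolute zero. With zero-point energy the barrier of this step reads 5.8 kcal/mol, in electronic energy 8.6 kcal/mol: they differ by the correction, -2.8 kcal/mol. The median of the corrections over 113 counted steps of this class is -1.4 kcal/mol; between -1.9 kcal/mol and -0.8 kcal/mol lie four of five; the step told here lies under that range. Take 1.4 kcal/mol off a further step's electronic barrier to estimate its barrier with zero-point energy; of the class's counted steps at least four in five lay within the margin, 0.6 kcal/mol. For this step the median correction gives 7.2 kcal/mol, the computed barrier 5.8 kcal/mol: a gap of 1.4 kcal/mol, outside the margin. With the geometries unchanged, a better level, ωB97M-V/def2-TZVP, gives this step an electronic barrier of 16.6 kcal/mol.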